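`CO[c:6]1c(=O)o[cH:4][cH:8][cH:1]1.C[C:3]#[CH:9]`

What happens to the barrier of this cycloaddition when the methyl group on C3 of the alkyne is replaced by a methoxy group?

Let us begin with the drawing: `CO[c:6]1c(=O)o[cH:4][cH:8][cH:1]1.C[C:3]#[CH:9]>>CO[C@:6]12C(=O)O[C@H:4]([CH:8]=[CH:1]1)[CH:9]=[C:3]2C`. The ring `CO[c:6]1[cH:1][cH:8][cH:4]oc1=O` has its methoxy group on C6, and C4 is bonded to the ring oxygen. In the alkyne `[CH:9]#[C:3]C`, C3 carries the methyl group and C9 carries a hydrogen; in `[CH:9]#[C:3]OC`, C3 carries a methoxy group in its place. Two bonds form, C6-C3 and C4-C9, so the group that varies sits directly on an atom that gains a bond.

From the structures alone, the forecaster reasoned that the carbonyl group would drain electron density from the ring, and that C4 would be the terminus most ready to accept a new bond. It reasoned that the lone pair of a methoxy group on C3 would push electron density onto C9, and that a methyl group would donate only weakly. The pairing of C9 with C4 should then be well matched. The forecaster expected the methoxy member to have the lower barrier, and it guessed a size for the gap.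

Energies come next, and with them one convention: barriers are counted from the separated molecules; unless something else is named they are given in electronic energy, in the gas phase, at ωB97M-V/def2-TZVP//B3LYP-D3(BJ)/def2-SVP. The blind forecast that the methoxy member would have the lower barrier holds: the barrier in electronic energy above the separated molecules at ωB97M-V/def2-TZVP//B3LYP-D3(BJ)/def2-SVP in the gas phase for the methoxy member, 21.9 kcal/mol, is lower than that for the methyl member, 23.3 kcal/mol. On the size of the gap, the blind forecast of 4.0 kcal/mol for the gap by which the methoxy member would lie below the other, both barriers taken in electronic energy above the separated molecules at ωB97M-V/def2-TZVP//B3LYP-D3(BJ)/def2-SVP in the gas phase, came out 2.6 kcal/mol too large. As one difference in the calculation, the barrier in electronic energy above the separated molecules at ωB97M-V/def2-TZVP//B3LYP-D3(BJ)/def2-SVP in the gas phase of the methoxy member lies 1.4 kcal/mol below that of the methyl member.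

Now go to the transition states and take the new bonds one at a time. For the language of this part, bond orders are Wiberg bond orders in the IAO basis, at B3LYP-D3(BJ)/def2-SVP. The changed group stands on C3. The bond to ask about is C6-C3, and beside it the mean share of both forming bonds. The two members are about the same in the mean share of their change in bond order that the two forming bonds have made and the share of its change in bond order that C6-C3 has made, all at the transition state. The partner bond is C4-C9, at the other end of the alkyne: the share of its change in bond order that C4-C9 has made at the transition state of the methoxy member, 36%, is smaller than that at the transition state of the methyl member, 46%. Within the methyl member, at the transition state of the methyl member, C6-C3 is less advanced than C4-C9. The transition state is early in both members.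

How evenly do the two bonds change? The synchronicity at the transition state of the methyl member, 0.65, is smaller than that at the transition state of the methoxy member, 0.78.

The step ends at `CO[C@]12C=C[C@H](C=C1C)OC2=O` for the methyl member and `COC1=C[C@H]2C=C[C@]1(OC)C(=O)O2` for the methoxy member. The calculation finds that the reaction energy in electronic energy between the separate, relaxed molecules of the two sides at ωB97M-V/def2-TZVP//B3LYP-D3(BJ)/def2-SVP in the gas phase for the methoxy member, -46.1 kcal/mol, is lower than that for the methyl member, -36.6 kcal/mol. Taking the barriers once more at the level used for the geometries, the barrier in electronic energy above the separated molecules at B3LYP-D3(BJ)/def2-SVP in the gas phase for the methyl member, 17.5 kcal/mol, is higher than that for the methoxy member, 16.3 kcal/mol.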